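The forecaster could see the structures, the bonds that change, the medium and the question. It could see no number from the calculation. I take the same seat and look at the drawing.

Here is the step: `Nc1c2c(n(ccc2=O)-c2ccc(cc2)N)[n:4]cn1.C[CH2:3][Br:9]>>Nc1ccc(-n2c3[n+:4](cnc(N)c3c(=O)cc2)[CH2:3]C)cc1.[Br-:9]`. What happens here is a halide displacement at carbon by a pyridine-type nitrogen.

I read the labels first. N4 is a ring nitrogen of the substrate. C3 is the methylene carbon of the bromoethane, and it carries Br9. N4-C3 forms and C3-Br9 breaks. In the product N4 bears a positive charge and an ethyl group, and bromide is the second product.

Now the forecaster's reasoning, one step at a time. The forecaster reasoned that two neutral partners give a cation and an anion here. It expected that separation of charge to be paid for in the barrier. The forecaster judged N4 a fairly good nucleophile for a ring nitrogen. The amino group on its ring should push electron density into it, and the ring carbonyl should withdraw some of this. The large ring system should spread the positive charge and lower the barrier somewhat. The forecaster thought the aminophenyl group near N4 would partly block the approach. It expected the extra carbon of the ethyl group to raise the barrier. The forecaster concluded with one figure for the barrier. It expected C3-Br9 to be clearly stretched at the saddle point because that structure needs charge separation. It expected N4-C3 to be noticeably longer there than the final bond. The forecaster concluded with one length for each of the two bonds.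

Now I turn to the calculation. Both geometries and energies were computed with OrbMol v2 (a neural network potential). For what comes next, gas-phase electronic energy is meant, counted from the complex of the two partners, save where noted. GFN2-xTB provided the Wiberg bond orders and the charges.

I commit to the energy first. This step shows a barrier of 34.6 kcal/mol. The blind guess of 28.0 kcal/mol for the barrier ended up 6.6 kcal/mol too low. The path started from a single starting conformer.

Next comes the forming bond. The computed structures give N4-C3 of length 1.51 Å at the product end, and N4-C3 measuring 1.98 Å in the transition structure. The guess of 2.00 Å for N4-C3 proved 0.02 Å too long.

I stay with the saddle point for a moment. That structure carries a bond order of 0.37 for N4-C3. Across the three reacting atoms it has an angle N4-C3-Br9 of 162° at the saddle.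

One bond remains, the breaking one. In the reactants I find C3-Br9 at 1.96 Å in the path's first minimum. The saddle point has a bond order of 0.46 for C3-Br9 at the transition state. Its geometry shows C3-Br9 measuring 2.65 Å at the saddle. The guess of 2.52 Å for C3-Br9 came out 0.13 Å too short. The potential approximates ωB97M-V with def2-TZVPD.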